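In `C[C:4]#[N+:8][S-:3]` a methyl group sits on C4, C4 is joined to N8 by a triple bond, and N8 is joined to the terminal sulfur S3; as drawn, N8 carries a formal positive charge and S3 a formal negative charge. In the partner `C[C:5](C)=[CH:7]c1ncco1` two methyl groups sit on C5, a double bond joins C5 to C7, and C7 carries one hydrogen and an oxazole ring, attached through the ring carbon that stands between the ring nitrogen and the ring oxygen. The labelled reaction is `C[C:4]#[N+:8][S-:3].C[C:5](C)=[CH:7]c1ncco1>>C[C:4]1=[N:8][S:3][C@H:7](c2ncco2)[C:5]1(C)C`. Going through the product atom by atom, C4 is now bonded to C5 and S3 to C7. The methyl-bearing carbon of one partner thus meets the carbon with two methyl groups in the other, and the sulfur end meets the carbon that bears the oxazole ring. Two bonds form, C4-C5 and S3-C7, and no bond breaks. C5-C7 drops to a single bond. C4-N8 is a triple bond in the reactant and a double bond in the product. The product holds a five-membered ring made up of one sulfur, one nitrogen and three carbon atoms, and it bears no formal charges. In that ring C5 has four carbon neighbours, while C7 carries hydrogen, the oxazole ring, S3 and C5, four different groups, and is drawn as a single stereocentre. The oxazole ring and the three methyl groups stay as they are. The structures leave one question open: how high is the barrier between the complex of the two partners and the product?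

No structure was relaxed in a solvent: each number there rests on single points at the gas-phase geometries and is set against the gas phase; energies are electronic, at B3LYP-D3(BJ)/def2-SVP, the barrier counted from the complex of the two partners; 0.5 kcal/mol or less counts as about the same. The calculation gives a barrier of 17.5 kcal/mol in the gas phase. In the conductor-like model acetonitrile raises the barrier by 0.8 kcal/mol and toluene raises it by 0.4 kcal/mol: the second counts as about the same as in the gas phase. In SMD acetonitrile raises the barrier by 1.0 kcal/mol and toluene raises it by 1.4 kcal/mol. The two continuum models part most for toluene: SMD gives a barrier 1.0 kcal/mol higher than the conductor-like model. By charge is meant the IAO charge. The labelled atoms are C4, N8 and S3 in the one reactant and C5 and C7 in the other, and at them C4-C5 and S3-C7 form, C4-N8 goes from a triple to a double bond and C5-C7 drops to a single bond. Signs aside, the labelled atoms bear 0.14 e less charge at the transition state than at the reactant end of the path. In every 100 of the 7,221 steps computed alike whose labelled atoms bear over 0.10 e less charge, signs aside, at the transition state, acetonitrile in the conductor-like model lowers the barrier in 31, raises it in 32 and leaves it about the same in 37: this step belongs to the 32 with the higher barrier; in SMD acetonitrile raises this step's barrier.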